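In `CCO[C:4](=[CH2:6])[CH2:3][N+:8](C)(C)[O-:2]>>CCO[C:4]([CH2:6][O:2][N:8](C)C)=[CH2:3]` the bond to be made is C6-O2 and the bond to be broken is C3-N8. As drawn, from left to right, this step is a [2,3]-Meisenheimer rearrangement of an allylic amine oxide. The reactant, `[CH2:6]=[C:4]([CH2:3][N+:8](C)(C)[O-:2])OCC`, is an open chain. N8 is a quaternary nitrogen with a formal positive charge; it carries two methyl groups, the oxygen O2 with its formal negative charge, and the methylene carbon C3. C3 is joined to C4, and C4 bears an ethoxy group through its oxygen and a double bond to the terminal methylene carbon C6. The atoms O2, N8, C3, C4 and C6 make up the chain through which the change runs: O2 and C6 are its two ends, and they are not bonded in the reactant. In the step C4-C3 rises to a double bond and C6-C4 drops to a single bond. The product, `[CH2:3]=[C:4]([CH2:6][O:2][N:8](C)C)OCC`, has no formal charges. In it O2 links C6 to N8, which is now a neutral amine nitrogen bearing O2 and two methyl groups; C6 is a methylene carbon between C4 and O2, and C3 is the terminal methylene carbon of the new double bond, with the ethoxy group on C4. Both barriers are electronic energies in the gas phase, counted from the reactant at its lowest located minimum, on geometries from B3LYP-D3(BJ)/def2-SVP. Between B3LYP-D3(BJ)/def2-SVP and B3LYP-D3(BJ)/def2-TZVP this step's barrier moves by +4.6 kcal/mol: from 14.8 kcal/mol to 19.4 kcal/mol. Its class, 91 steps computed alike, has a median of +2.3 kcal/mol for that change, with eight of ten from +0.9 kcal/mol to +3.3 kcal/mol: this step lies over the upper end of that span. For a next step computed alike expect the barrier at B3LYP-D3(BJ)/def2-TZVP within 1.4 kcal/mol of its barrier at B3LYP-D3(BJ)/def2-SVP plus the class's median: in the class itself that held for eight of ten or more of the steps. With no median added, this step's two barriers, 14.8 kcal/mol and 19.4 kcal/mol, are 4.6 kcal/mol apart; the sum comes to 17.1 kcal/mol with the median, 2.3 kcal/mol away: outside the allowance. This step belongs to the 91 steps counted. This step's barrier is better taken from ωB97M-V/def2-TZVP, which on the same geometries gives 28.3 kcal/mol.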